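The groups at the reacting atoms can be read straight off the two molecules of `[CH:6]#[N+:9][CH2-:8].CO[C:4](C)=[CH2:7]>>CO[C@@:4]1(C)[CH2:8][N:9]=[CH:6][CH2:7]1`. In the nitrile ylide, C6 carries one hydrogen and is triply bonded to N9. C8 carries two hydrogens and the formal negative charge, and N9, which stands between these two carbons, carries the formal positive charge. In the alkene, C7 is a methylene end with two hydrogens, while C4 carries a methyl group and a methoxy group, whose oxygen is bonded directly to C4.

The step drawn here, read from left to right, is a 1,3-dipolar cycloaddition of a nitrile ylide to an alkene.

The ylide brings a chain of three atoms to the reaction, C6, N9 and C8, and the alkene brings a pair, C7 and C4. Two bonds form between the molecules. C6-C7 is a new bond, and it joins the end of the ylide that carries one hydrogen to the methylene end of the alkene. C8-C4 is the other new bond, and it joins the methylene carbon of the ylide to the alkene carbon that holds the methyl and methoxy groups. C7-C4 drops to a single bond. No bond breaks in the drawing, and every atom of both molecules is present in the product.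

The product is a neutral five-membered ring with a carbon-nitrogen double bond between N9 and C6, where the ylide had its triple bond. C4 now bears the methyl group, the methoxy group, C7 and C8, and it is a stereocentre, drawn with one configuration. C7 and C8 are now ring methylene groups.

Both barriers count from the separated molecules, at B3LYP-D3(BJ)/def2-SVP, with geometries and harmonic frequencies of that level, as ideal gases at 298.15 K and 1 atm each; in this class two molecules meet at the saddle point. A Gibbs free energy of activation adds to the electronic barrier the changes in zero-point energy, thermal enthalpy and, times minus the temperature, entropy. In electronic energy 12.3 kcal/mol, in free energy 25.2 kcal/mol: this reaction's correction comes to +12.9 kcal/mol. By itself the entropy term is +12.4 kcal/mol: two molecules that moved freely are one unit at the saddle point, and that motion is now vibration. Four in five of 104 counted reactions of the class show a correction from +12.6 kcal/mol to +13.8 kcal/mol, median +13.2 kcal/mol; here it lies inside that range. Among these reactions a correction of +13.2 kcal/mol brought the electronic barrier to the one in free energy, within a margin of 0.6 kcal/mol, in at least four cases in five. Here: 25.5 kcal/mol by the sum, 25.2 kcal/mol by the calculation: 0.3 kcal/mol apart, inside the margin.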